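Student: Which bonds change in this step, and what margin should I keep on a further step of the same class?

Tutor: Start with the groups at the reacting atoms, as drawn in `COC(OC)[C:8]#[N+:4][S-:6].CS[CH:5]=[CH2:7]>>COC(OC)[C:8]1=[N:4][S:6][CH2:7][C@H:5]1SC`. In `COC(OC)[C:8]#[N+:4][S-:6]`, C8 carries a carbon with two methoxy groups and one hydrogen. C8 is triply bonded to N4, which has a formal positive charge, and N4 is bonded to S6, which has a formal negative charge. In `CS[CH:5]=[CH2:7]`, C5 carries a methylthio group and one hydrogen and is doubly bonded to C7, a methylene end. As drawn, from left to right, this step is a 1,3-dipolar cycloaddition of a nitrile sulfide to an alkene. The product `COC(OC)[C:8]1=[N:4][S:6][CH2:7][C@H:5]1SC` holds a five-membered ring of three carbons, one nitrogen and one sulfur. C8-C5 is one new bond, and S6-C7 is the other, which closes that ring. No link between two atoms is lost outright: C5-C7 drops to a single bond, and C8-N4, triple in the reactant, is a double bond in the product. N4 and S6 have no formal charge on the product side. C5 is a stereocentre there, drawn with one configuration. The geometries come from B3LYP-D3(BJ)/def2-SVP and stay the same at both levels; electronic energies in the gas phase are used throughout; a reaction energy is the difference between the separate, relaxed molecules of the two sides. The reaction energy of this step is -48.6 kcal/mol at M06-2X/def2-TZVP, -54.1 kcal/mol at ωB97M-V/def2-TZVP, a shift of -5.5 kcal/mol. For this class (792 counted steps), the shift has a median of -6.0 kcal/mol, eight of ten from -6.6 kcal/mol to -5.3 kcal/mol; among those counted, this step lies inside that span. For a further step in this class, the reaction energy at ωB97M-V/def2-TZVP is estimated as the one at M06-2X/def2-TZVP less 6.0 kcal/mol, usually to within 0.7 kcal/mol, as far as that span reaches from the median; it is the shift's spread that the margin measures: how near either level comes to the true value is another matter. On this step: -48.6 kcal/mol less 6.0 kcal/mol gives -54.6 kcal/mol; at ωB97M-V/def2-TZVP the calculation gives -54.1 kcal/mol, a gap of 0.5 kcal/mol, inside the margin.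

How often such an estimate holds was counted on some computed cases of the class; for further cases it may hold less often.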